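The molecule `[CH:1]#[N+:7][CH2-:8]` has a hydrogen on C1, and `C[C:1]#[N+:7][CH2-:8]` has a methyl group on that atom. In both, C8 is a methylene end. The alkene `C[C:3](C)=[CH:9]C1OCCO1` carries two methyl groups on C3 and a dioxolane ring on C9. The reaction as drawn is `[CH:1]#[N+:7][CH2-:8].C[C:3](C)=[CH:9]C1OCCO1>>C[C:3]1(C)[CH:1]=[N:7][CH2:8][C@@H:9]1C1OCCO1`. Two bonds form, C1-C3 and C8-C9, while C1-N7 drops from a triple to a double bond and C3-C9 drops to a single bond. The group that varies stands directly on C1, a reacting atom, and faces C3 across a new bond.

What would a methyl group in that position do to the barrier? From the structures one would expect two effects pulling against each other. The forecaster reasoned that the methyl group would push electron density into the three-atom unit and help it attack the alkene. That electronic help should be limited. The methyl group would also have to approach C3 and its two methyl groups, and the forecaster judged that this would cost more than the electronic help. The forecaster concluded that the hydrogen member would have the lower barrier, and it guessed a size for the gap.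

Unless something else is named, barriers are counted from the separated molecules and given in electronic energy, in the gas phase, at ωB97M-V/def2-TZVP//B3LYP-D3(BJ)/def2-SVP. The blind forecast that the hydrogen member would have the lower barrier does not hold: the barrier in electronic energy above the separated molecules at ωB97M-V/def2-TZVP//B3LYP-D3(BJ)/def2-SVP in the gas phase for the methyl member, 6.6 kcal/mol, is lower than that for the hydrogen member, 7.8 kcal/mol. On the size, the blind forecast of 2.0 kcal/mol for the gap by which the hydrogen member would lie below the other, both barriers taken in electronic energy above the separated molecules at ωB97M-V/def2-TZVP//B3LYP-D3(BJ)/def2-SVP in the gas phase, came out 3.2 kcal/mol too large. In the calculation, with the methyl group on C1, the barrier in electronic energy above the separated molecules at ωB97M-V/def2-TZVP//B3LYP-D3(BJ)/def2-SVP in the gas phase of the methyl member lies 1.2 kcal/mol below that of the hydrogen member.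

What do the two transition states look like, bond by bond? For this comparison, bond orders are Wiberg bond orders in the IAO basis and charges are IAO charges, at B3LYP-D3(BJ)/def2-SVP. The question begins at C1-C3, the new bond on the atom that carries the group, and with the two alkene carbons. The two members are about the same in the C1-C3 distance, the charge on C3 and the charge on C9, all at the transition state.

The other new bond is C8-C9. C8-C9 at the transition state of the methyl member, 2.52 Å, is longer than that bond at the transition state of the hydrogen member, 2.47 Å.

How do the two bonds compare within one structure? Taking the hydrogen member, C8-C9 at the transition state of the hydrogen member, 2.47 Å, is longer than C1-C3, 2.41 Å, while at the transition state of the hydrogen member, C1-C3 and C8-C9 are about equally far along. Turning to the methyl member, C8-C9 at the transition state of the methyl member, 2.52 Å, is longer than C1-C3, 2.42 Å, while at the transition state of the methyl member, C1-C3 and C8-C9 are about equally far along. Along the path, the transition state is early in both members.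

What does the atom carrying the varied group show? At this atom, the charge on C1 at the transition state of the hydrogen member, -0.13 e, is more negative than that at the transition state of the methyl member, 0.04 e.

And where does the step end? The reaction energy in electronic energy between the separate, relaxed molecules of the two sides at ωB97M-V/def2-TZVP//B3LYP-D3(BJ)/def2-SVP in the gas phase for the hydrogen member, -77.5 kcal/mol, is higher than that for the methyl member, -79.5 kcal/mol.

One pair of barriers remains, from the method that gave the geometries. Here, the barrier in electronic energy above the separated molecules at B3LYP-D3(BJ)/def2-SVP in the gas phase for the methyl member, 3.2 kcal/mol, is lower than that for the hydrogen member, 4.7 kcal/mol.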